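Read as drawn, both partners carry their groups on or beside the atoms that must react. The diene `C1CC1/[CH:5]=[CH:7]/[CH:9]=[CH2:6]` bears a cyclopropyl group on its terminus C5, while its other terminus, C6, is a methylene end; C7 and C9 are the two inner carbons. The aldehyde `CC(=O)OC[CH:1]=[O:2]` offers the carbonyl C1-O2, and an acetoxymethyl group sits on C1. Two bonds must form, one to C1 and one to O2, and they close a six-membered ring that contains O2. The diene can be joined to the carbonyl in two ways. On the meta paths, drawn for the endo form as `C1CC1/[CH:5]=[CH:7]/[CH:9]=[CH2:6].CC(=O)OC[CH:1]=[O:2]>>CC(=O)OC[C@H:1]1[CH2:6][CH:9]=[CH:7][C@@H:5](C2CC2)[O:2]1`, C6-C1 and C5-O2 form, and O2 ends up bonded to the carbon bearing the cyclopropyl group. On the ortho paths, drawn for the endo form as `C1CC1/[CH:5]=[CH:7]/[CH:9]=[CH2:6].CC(=O)OC[CH:1]=[O:2]>>CC(=O)OC[C@@H:1]1[C@H:5](C2CC2)[CH:7]=[CH:9][CH2:6][O:2]1`, C5-C1 and C6-O2 form, and the carbons bearing the cyclopropyl and acetoxymethyl groups end up adjacent. On all four paths, in the same step, C7-C9 rises to a double bond, C5-C7 and C6-C9 drop to single bonds, and C1-O2 drops to a single bond. Each way of joining comes in an endo and an exo form, which make the same bonds and differ in the relative configuration of the product, as `CC(=O)OC[C@H]1CC=C[C@@H](C2CC2)O1` and `CC(=O)OC[C@@H]1CC=C[C@@H](C2CC2)O1` do. That gives four named paths: endo meta, endo ortho, exo meta and exo ortho.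

The forecaster reasoned that the cyclopropyl group would enrich C6 and make it the best nucleophilic site of the diene. It reasoned that C1 would be the electrophilic site, and that the polarities would call for pairing C6 with C1. The forecaster expected that the ortho paths would lie clearly above the meta paths, with the new carbon-carbon bond at the substituted end of the diene and the oxygen at the richer terminus. The forecaster expected that weak attractive contacts would put endo meta below exo meta. The forecaster expected that contact between the acetoxymethyl and cyclopropyl groups would outweigh any such gain in the ortho pair and put exo ortho below endo ortho.

Unless the sentence names something else, read every energy as electronic energy at ωB97M-V/def2-TZVP on geometries from B3LYP-D3(BJ)/def2-SVP in the gas phase and every barrier as measured from the separated molecules. As to the four barriers, the blind forecast that the barriers would rise in the order the endo meta path, the exo meta path, the exo ortho path and the endo ortho path does not hold: in rising order of the barrier in electronic energy above the separated molecules at ωB97M-V/def2-TZVP//B3LYP-D3(BJ)/def2-SVP in the gas phase: the endo meta path, 19.3 kcal/mol; the exo meta path, 21.1 kcal/mol; the endo ortho path, 23.9 kcal/mol; the exo ortho path, 28.5 kcal/mol.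

By bond order is meant the Wiberg bond order in the IAO basis, by charge the IAO charge, at B3LYP-D3(BJ)/def2-SVP. The transition states can now be taken one at a time. Taking the endo meta path, the optimised structure has lengths of 1.94 Å for C6-C1 and 2.20 Å for C5-O2 at the transition state of the endo meta path. There, at the transition state of the endo meta path, C5-O2 is less advanced than C6-C1, and the transition state of the endo meta path is early. The endo ortho path makes the other pair of bonds, with lengths of 2.07 Å for C5-C1 and 1.97 Å for C6-O2 at the transition state of the endo ortho path. The transition state of the endo ortho path is central. Back in the meta addition, the exo form comes with lengths of 1.93 Å for C6-C1 and 2.19 Å for C5-O2 at the transition state of the exo meta path. At the transition state of the exo meta path, C6-C1 is further along than C5-O2, and the transition state of the exo meta path is central. The exo ortho path shows lengths of 2.14 Å for C5-C1 and 1.96 Å for C6-O2 at the transition state of the exo ortho path, and the transition state of the exo ortho path is central.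

On endo against exo in the meta addition, the endo meta path is favoured over the exo meta path, of the paths computed. Between these two, the barrier in electronic energy above the separated molecules at ωB97M-V/def2-TZVP//B3LYP-D3(BJ)/def2-SVP in the gas phase of the endo meta path lies 1.8 kcal/mol below that of the exo meta path. Across the choice of which bonds form, the barrier in electronic energy above the separated molecules at ωB97M-V/def2-TZVP//B3LYP-D3(BJ)/def2-SVP in the gas phase of the endo meta path lies 4.6 kcal/mol below that of the endo ortho path. For the remaining path, the barrier in electronic energy above the separated molecules at ωB97M-V/def2-TZVP//B3LYP-D3(BJ)/def2-SVP in the gas phase of the endo meta path lies 9.2 kcal/mol below that of the exo ortho path.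

For the atom O2, in rising order of the charge on O2 at the transition state: the endo meta path, -0.51 e, and the exo meta path, -0.50 e, about the same; the endo ortho path, -0.44 e, and the exo ortho path, -0.42 e, about the same. Does the charge on O2 go along with the barrier here?

Among the four paths, in every pair that differs in both, the lower barrier in electronic energy above the separated molecules at ωB97M-V/def2-TZVP//B3LYP-D3(BJ)/def2-SVP in the gas phase goes with the more negative charge on O2 at the transition state; in two further pairs the barrier differs though that charge does not.

Now the reaction energies. In rising order of the reaction energy in electronic energy between the separate, relaxed molecules of the two sides at ωB97M-V/def2-TZVP//B3LYP-D3(BJ)/def2-SVP in the gas phase: the endo meta path, -28.8 kcal/mol, and the exo meta path, -28.7 kcal/mol, about the same; the exo ortho path, -25.9 kcal/mol, and the endo ortho path, -25.5 kcal/mol, about the same. Does the reaction energy go along with the barrier here?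

Among the four paths, in every pair that differs in both, the lower barrier in electronic energy above the separated molecules at ωB97M-V/def2-TZVP//B3LYP-D3(BJ)/def2-SVP in the gas phase goes with the lower reaction energy between the separate, relaxed molecules of the two sides; in two further pairs the barrier differs though the reaction energy does not.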